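Look at what you have on the board: `C[C:3](C)=[N+:9]=[N-:1].C[C:5](C1OCCO1)=[CH2:7]>>C[C:3]1(C)[N:9]=[N:1][C@:5](C)(C2OCCO2)[CH2:7]1`. C3, the carbon end of the diazo group, carries two methyl groups. C5 carries a methyl group and a dioxolane ring, C7 is a bare methylene end, and N1 is the terminal nitrogen.

As drawn, from left to right, this step is a 1,3-dipolar cycloaddition of a diazo compound to an alkene.

Which bonds must change? C3-C7 and N1-C5 form, C7-C5 and C3-N9 drop to single bonds, and C3, N9, N1, C5 and C7 close a five-membered ring.

What would you expect from these structures alone? The forecaster reasoned that the two methyl groups on C3 raise the filled frontier orbital of the dipole and make it nucleophilic. It reasoned that the alkene is unactivated because neither the methyl group nor the acetal conjugates as an acceptor. The forecaster expected the acetal group at C5 to add to the barrier. The forecaster expected the step to release energy because two pi bonds are traded for two single bonds and the diazo group gives up its cumulated high-energy character. It thought the highly substituted ring would give some of that back.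

Let us fix the ground first: here the level is ωB97M-V/def2-TZVP//B3LYP-D3(BJ)/def2-SVP in the gas phase, energies are told in electronic energy and a barrier is measured from the separated molecules, save where something else is named. How high is the barrier, then? The calculation gives a 9.8 kcal/mol barrier in electronic energy above the separated molecules at ωB97M-V/def2-TZVP//B3LYP-D3(BJ)/def2-SVP in the gas phase. The blind forecast of 17.0 kcal/mol for the barrier in electronic energy above the separated molecules at ωB97M-V/def2-TZVP//B3LYP-D3(BJ)/def2-SVP in the gas phase lies 7.2 kcal/mol over the calculated value.

Now walk from one kind of energy to the next. Next on the ladder comes an 11.0 kcal/mol barrier in electronic energy with zero-point energy above the separated molecules at ωB97M-V/def2-TZVP//B3LYP-D3(BJ)/def2-SVP in the gas phase. Then you reach a 10.4 kcal/mol barrier in enthalpy above the separated molecules at ωB97M-V/def2-TZVP//B3LYP-D3(BJ)/def2-SVP in the gas phase. The free energy of activation is the gap in free energy between the starting point and the saddle point. What do you get for it here? You get a 24.2 kcal/mol barrier in free energy (harmonic, 1 atm) above the separated molecules at ωB97M-V/def2-TZVP//B3LYP-D3(BJ)/def2-SVP in the gas phase. Change the treatment of the low modes and you find a 24.6 kcal/mol barrier in free energy (low modes after Grimme, 1 atm) above the separated molecules at ωB97M-V/def2-TZVP//B3LYP-D3(BJ)/def2-SVP in the gas phase. Change the standard state and you find a 22.3 kcal/mol barrier in free energy (harmonic, 1 M) above the separated molecules at ωB97M-V/def2-TZVP//B3LYP-D3(BJ)/def2-SVP in the gas phase. Make both changes and you land on a 22.7 kcal/mol barrier in free energy (low modes after Grimme, 1 M) above the separated molecules at ωB97M-V/def2-TZVP//B3LYP-D3(BJ)/def2-SVP in the gas phase.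

From where do you count? Counted from the complex of the two partners the barrier in electronic energy at B3LYP-D3(BJ)/def2-SVP in the gas phase is 6.5 kcal/mol higher than counted from the separated molecules. One caution: in a basis of this size each partner borrows the other's basis functions once the two are close, which lowers the complex and the transition state by a few kcal/mol against the separated molecules (basis-set superposition). What about the climb from that complex? You find a 14.4 kcal/mol barrier in electronic energy above the complex of the two partners at ωB97M-V/def2-TZVP//B3LYP-D3(BJ)/def2-SVP in the gas phase. In free energy the same complex carries a 19.5 kcal/mol barrier in free energy (harmonic, 1 M) above the complex of the two partners at ωB97M-V/def2-TZVP//B3LYP-D3(BJ)/def2-SVP in the gas phase.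

Where does the step lead? The step has a reaction energy that comes to -46.6 kcal/mol in electronic energy between the separate, relaxed molecules of the two sides at ωB97M-V/def2-TZVP//B3LYP-D3(BJ)/def2-SVP in the gas phase. The blind forecast of -30.0 kcal/mol for the reaction energy in electronic energy between the separate, relaxed molecules of the two sides at ωB97M-V/def2-TZVP//B3LYP-D3(BJ)/def2-SVP in the gas phase lies 16.6 kcal/mol over the calculated value. The path ends with a reaction energy that comes to -42.1 kcal/mol in electronic energy between the minima at the two ends of the path at ωB97M-V/def2-TZVP//B3LYP-D3(BJ)/def2-SVP in the gas phase. You also find a reaction energy that comes to -33.3 kcal/mol in electronic energy between the minima at the two ends of the path at B3LYP-D3(BJ)/def2-SVP in the gas phase.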